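Which bonds change when methanol meets this aldehyde, and how high is the barrier of that step?

Let us start from the reaction as drawn: `[CH3:9][OH:8].CC(C)O[C@@H](C)[CH:6]=[O:4]>>[CH2:9]=[O:8].CC(C)O[C@@H](C)[CH2:6][OH:4]`.

As drawn, from left to right, this step is an uncatalysed transfer of two hydrogens from an alcohol to a carbonyl group.

The alcohol is methanol, `[CH3:9][OH:8]`. Its carbon, C9, carries three hydrogens, H9 among them, and its oxygen, O8, carries H8; no other group sits on either atom. The carbonyl partner is the aldehyde `CC(C)O[C@@H](C)[CH:6]=[O:4]`. Its carbonyl carbon, C6, is double-bonded to O4 and carries one hydrogen of its own, and O4 carries no hydrogen as drawn. Next to C6 stands a stereocentre, a carbon that bears a hydrogen, a methyl group and the oxygen of an isopropoxy group. None of the bonds at the stereocentre stands among those that change. The two molecules share no bond as drawn, and the drawing holds no third molecule. Six named atoms carry the change: C9 and O8 of methanol, C6 and O4 of the aldehyde, and the hydrogens H9 and H8.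

Take the methanol side now. Two bonds break there: H9-C9 breaks and O8-H8 breaks. C9-O8 rises to a double bond. What is left is formaldehyde, `[CH2:9]=[O:8]`: C9 bears its other two hydrogens and O8 bears no hydrogen.

On the aldehyde side two bonds form, and they take up the same two hydrogens: H9-C6 forms and H8-O4 forms. C6-O4 drops to a single bond. That gives the primary alcohol `CC(C)O[C@@H](C)[CH2:6][OH:4]`: C6 now bears two hydrogens and O4 bears the former H8.

In this class two molecules meet at the saddle point; level, geometries and harmonic frequencies: B3LYP-D3(BJ)/def2-SVP; ideal gases, 298.15 K, 1 atm each; barriers count from the separated molecules. Added here are the changes in zero-point energy and thermal enthalpy and the entropy term, which is minus the temperature times the change in entropy. The barrier goes from 19.6 kcal/mol in electronic energy to 29.7 kcal/mol in free energy: by +10.1 kcal/mol. The entropy term alone comes to +13.3 kcal/mol: at the saddle point two molecules move as one unit, and free motion has turned into vibration. Four in five of 91 counted reactions of the class show a correction from +8.9 kcal/mol to +10.4 kcal/mol, median +9.7 kcal/mol; here it lies inside that range. A margin of 0.8 kcal/mol around the electronic barrier plus 9.7 kcal/mol took in at least four in five of these reactions: keep it for a further reaction. This reaction's own sum, 29.3 kcal/mol, misses the computed 29.7 kcal/mol by 0.4 kcal/mol: inside the margin. With the geometries unchanged, a better level, ωB97M-V/def2-TZVP, gives this step an electronic barrier of 28.9 kcal/mol.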